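Groups first, straight off the drawing: `O=c1o[cH:3][cH:8][cH:1][cH:6]1.COB(OC)[CH:5]=[CH2:7]>>COB(OC)[C@H:5]1[C@H:3]2OC(=O)[C@H:6]([CH:1]=[CH:8]2)[CH2:7]1`. C3 carries the ring oxygen, and C6 is bonded to the carbonyl carbon of the lactone. C8 and C1 carry only hydrogen and link C3 to C6. C5 carries the boron with its two methoxy groups, and C7 is the bare methylene end. Two bonds form, C6-C7 and C3-C5. In the drawn product C1-C8 rises to a double bond, while C8-C3, C6-C1 and C7-C5 each drop to a single bond. As drawn, from left to right, this step is a Diels-Alder reaction of a 2-pyrone with an alkene.

What to expect from the structures alone? The forecaster reasoned that the main cost would be giving up the partial delocalised stabilisation of the pyrone ring. It reasoned that the two alkoxy groups would damp the acceptor power of boron. It expected only mild activation of the alkene. From these points one would expect a barrier above that of a simple diene with an activated alkene. For the overall energy, the forecaster reasoned that turning two pi bonds into two sigma bonds would pay strongly. It expected the lost ring stabilisation and the bridged bicyclic lactone to take part of that gain back. The forecaster concluded that the step would run downhill with a reduced gain.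

Now the energies. Barriers are counted from the separated molecules; unless something else is named they are given in electronic energy, in the gas phase, at ωB97M-V/def2-TZVP//B3LYP-D3(BJ)/def2-SVP. The calculation arrives at a 17.2 kcal/mol barrier in electronic energy above the separated molecules at ωB97M-V/def2-TZVP//B3LYP-D3(BJ)/def2-SVP in the gas phase. The blind forecast of 27.0 kcal/mol for the barrier in electronic energy above the separated molecules at ωB97M-V/def2-TZVP//B3LYP-D3(BJ)/def2-SVP in the gas phase was 9.8 kcal/mol too high.

Next, the kind of energy. Zero-point energy comes first, with a 19.2 kcal/mol barrier in electronic energy with zero-point energy above the separated molecules at ωB97M-V/def2-TZVP//B3LYP-D3(BJ)/def2-SVP in the gas phase. Then comes an 18.2 kcal/mol barrier in enthalpy above the separated molecules at ωB97M-V/def2-TZVP//B3LYP-D3(BJ)/def2-SVP in the gas phase. The free energy of activation is the difference in free energy between the saddle point and the starting molecules. For this step the calculation has a 33.5 kcal/mol barrier in free energy (harmonic, 1 atm) above the separated molecules at ωB97M-V/def2-TZVP//B3LYP-D3(BJ)/def2-SVP in the gas phase. Swapping the treatment of the low modes leaves a 33.8 kcal/mol barrier in free energy (low modes after Grimme, 1 atm) above the separated molecules at ωB97M-V/def2-TZVP//B3LYP-D3(BJ)/def2-SVP in the gas phase. Swapping the standard state instead yields a 31.6 kcal/mol barrier in free energy (harmonic, 1 M) above the separated molecules at ωB97M-V/def2-TZVP//B3LYP-D3(BJ)/def2-SVP in the gas phase. With both swaps the step stands at a 31.9 kcal/mol barrier in free energy (low modes after Grimme, 1 M) above the separated molecules at ωB97M-V/def2-TZVP//B3LYP-D3(BJ)/def2-SVP in the gas phase.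

On to the level of theory. With the saddle point and the minima on both sides kept as optimised at B3LYP-D3(BJ)/def2-SVP, the barrier in electronic energy above the separated molecules in the gas phase comes to 12.3 kcal/mol at B3LYP-D3(BJ)/def2-SVP, 23.6 kcal/mol at B3LYP/6-31G(d), 12.2 kcal/mol at B3LYP-D3(BJ)/6-31G(d), 15.5 kcal/mol at ωB97X-D/def2-SVP and 17.2 kcal/mol at ωB97M-V/def2-TZVP. Shift by shift, set against B3LYP-D3(BJ)/def2-SVP, B3LYP/6-31G(d)//B3LYP-D3(BJ)/def2-SVP raises the barrier, counted from the separated molecules, by 11.3 kcal/mol, both in electronic energy in the gas phase. Putting the dispersion term on that same basis, set against B3LYP-D3(BJ)/def2-SVP, B3LYP-D3(BJ)/6-31G(d)//B3LYP-D3(BJ)/def2-SVP moves the barrier, counted from the separated molecules, by 0.1 kcal/mol, which counts as about the same, both in electronic energy in the gas phase. The third comparison: set against B3LYP-D3(BJ)/def2-SVP, ωB97X-D/def2-SVP//B3LYP-D3(BJ)/def2-SVP raises the barrier, counted from the separated molecules, by 3.2 kcal/mol, both in electronic energy in the gas phase.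

Continuum solvent comes last. Going from the gas phase to a conductor-like polarizable continuum model of toluene at B3LYP-D3(BJ)/def2-SVP, in electronic energy, moves the barrier, counted from the separated molecules, by 1.0 kcal/mol, which counts as about the same. With the second model of that solvent, going from the gas phase to the SMD (solvation model based on density) continuum model of toluene at B3LYP-D3(BJ)/def2-SVP, in electronic energy, moves the barrier, counted from the separated molecules, by 0.7 kcal/mol, which counts as about the same. For the other solvent, going from the gas phase to a conductor-like polarizable continuum model of acetonitrile at B3LYP-D3(BJ)/def2-SVP, in electronic energy, raises the barrier, counted from the separated molecules, by 1.9 kcal/mol. Its second model completes the set: going from the gas phase to the SMD (solvation model based on density) continuum model of acetonitrile at B3LYP-D3(BJ)/def2-SVP, in electronic energy, raises the barrier, counted from the separated molecules, by 1.1 kcal/mol.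

Finally, where the step leads. The path has a reaction energy in electronic energy between the minima at the two ends of the path at ωB97M-V/def2-TZVP//B3LYP-D3(BJ)/def2-SVP in the gas phase that comes to -21.7 kcal/mol. The geometry's own level has a reaction energy in electronic energy between the minima at the two ends of the path at B3LYP-D3(BJ)/def2-SVP in the gas phase that comes to -15.3 kcal/mol. The separated molecules have a reaction energy in electronic energy between the separate, relaxed molecules of the two sides at ωB97M-V/def2-TZVP//B3LYP-D3(BJ)/def2-SVP in the gas phase that comes to -29.2 kcal/mol. The blind forecast of -21.0 kcal/mol for the reaction energy in electronic energy between the separate, relaxed molecules of the two sides at ωB97M-V/def2-TZVP//B3LYP-D3(BJ)/def2-SVP in the gas phase was 8.2 kcal/mol too high.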